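The question is which bonds change in `O[CH2:6][C:3]#[C:5]C[CH3:9]>>O[CH:6]=[C:3]=[C:5]1C[CH2:9]1.[H][H]`, how far each has come at the transition state and how high the barrier is. C6 carries the hydroxyl group and H6, and it is bonded to the alkyne carbon C3. The other alkyne carbon, C5, carries a methylene group, and that methylene is bonded to the methyl carbon C9, which carries H9. H9-H6 and C9-C5 form, while C9-H9 and C6-H6 break. C5-C3 drops to a double bond and C3-C6 rises to a double bond, so C6, C3 and C5 end up joined by two double bonds. C9-C5 closes a three-membered ring with the methylene carbon. At the transition state the reacting atoms form a ring of six atoms.

The forecaster reasoned that both carbon-hydrogen bonds would have to stretch before the new hydrogen-hydrogen bond gave anything back. It expected no good leaving group or metal to help. The forecaster thought the three-membered ring in the product would make the step costlier still. The forecaster judged C6-H6 to be the weaker bond to hydrogen because of the oxygen on C6 and the alkyne beside it. The forecaster reasoned that C9-C5 would still be long at the transition state because the ring could close only once the hydrogens had largely departed. It concluded that C6-H6 would be further along than C9-C5.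

The reactant has C9-H9 measuring 1.10 Å at the reactant end of the path and C6-H6 measuring 1.11 Å. The optimised geometry then has lengths of 0.91 Å for H9-H6 and 1.94 Å for C9-C5 and 1.64 Å for C9-H9 and 1.71 Å for C6-H6 at the transition state. For the ring-closing bond, the forecast of 2.10 Å for C9-C5 was 0.16 Å too long. The forecast of 1.45 Å for C6-H6 was 0.26 Å too short.

The bond orders are of Wiberg's kind, in the IAO basis and the charges are IAO charges, at B3LYP-D3(BJ)/def2-SVP. On that measure, C6-H6 has made 71% of its change in bond order at the transition state, and C9-C5 has made 45% of its change in bond order. The blind forecast that C6-H6 would be further along than C9-C5 at the transition state holds: C6-H6 is further along than C9-C5 at the transition state. For the two breaking bonds, along the path C6-H6 and C9-H9 change together, and at the transition state, C6-H6 and C9-H9 are about equally far along. In the hydrogen molecule taking shape, H9-H6 has made 62% of its change in bond order at the transition state. The carbon chain shows a C5-C3 bond order of 2.31 and a C3-C6 bond order of 1.39. Along the path the bonds change in one stage, with a synchronicity of 0.91 at the transition state. On average the four forming and breaking bonds stand at 61% of their change in bond order at the transition state, and the saddle point is late.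

That leaves the energy. The level is M06-2X/def2-TZVP//B3LYP-D3(BJ)/def2-SVP in the gas phase and the energies are given in electronic energy, unless something else is named; a barrier is counted from the minimum at the reactant end of the path. The calculation arrives at a barrier in electronic energy above the minimum at the reactant end of the path at M06-2X/def2-TZVP//B3LYP-D3(BJ)/def2-SVP in the gas phase that comes to 99.7 kcal/mol. The blind forecast of 95.0 kcal/mol for the barrier in electronic energy above the minimum at the reactant end of the path at M06-2X/def2-TZVP//B3LYP-D3(BJ)/def2-SVP in the gas phase was 4.7 kcal/mol too low. The step ends with a reaction energy in electronic energy between the minima at the two ends of the path at M06-2X/def2-TZVP//B3LYP-D3(BJ)/def2-SVP in the gas phase that comes to 46.4 kcal/mol.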